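`COC(=O)C[C:8]#[N+:5][S-:3].C[CH:2]=[CH2:1]>>COC(=O)C[C:8]1=[N:5][S:3][C@H:2](C)[CH2:1]1`

`COC(=O)C[C:8]#[N+:5][S-:3].O=C[CH:2]=[CH2:1]>>COC(=O)C[C:8]1=[N:5][S:3][C@H:2](C=O)[CH2:1]1`

As drawn, from left to right, either reaction is a 1,3-dipolar cycloaddition of a nitrile sulfide to an alkene.

One group is swapped between the two structures: the methyl group on C2 of the alkene in the methyl member is a formyl group in the formyl member. Everything else in the drawings is identical. The methyl member's alkene is propene, and the formyl member's alkene is acrolein, an aldehyde. In both, C1-C2 is the double bond, with C1 a bare methylene end. The other partner is the same nitrile sulfide in each reaction: a chain of C8, N5 and S3, with N5 drawn positive and S3 drawn negative, and C8 tied through a methylene to a methyl ester. In both members C8-C1 forms and S3-C2 forms, so the two ends of the chain close onto the two alkene carbons. No bond breaks as drawn. C1-C2 drops to a single bond, and C8-N5 is drawn triple in the reactant and double in the product. The changed group sits directly on C2, an atom that gains a new bond to S3. Each product is a five-membered ring of one sulfur, one nitrogen and three carbons. Around that ring the atoms run S3, N5, C8, C1, C2, with the ester chain on C8 and the changed group on C2.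

The numbers compared are electronic energies in the gas phase; the zero of both barriers is the separated molecules; no structure is optimised anew for either level: the geometries are those of B3LYP-D3(BJ)/def2-SVP; no lower barrier is named where the two lie within 1.0 kcal/mol.

At M06-2X/def2-TZVP the calculation gives 10.3 kcal/mol for the methyl member and 5.7 kcal/mol for the formyl member: the two lie 4.6 kcal/mol apart, and the formyl member has the lower barrier.

The barriers at ωB97M-V/def2-TZVP are 9.2 kcal/mol for the methyl member and 4.4 kcal/mol for the formyl member: the two lie 4.8 kcal/mol apart, and the formyl member has the lower barrier.

The barriers move by -1.1 kcal/mol for the methyl member and by -1.3 kcal/mol for the formyl member between M06-2X/def2-TZVP and ωB97M-V/def2-TZVP; the gap, the formyl member's barrier less the methyl member's, goes from -4.6 kcal/mol to -4.8 kcal/mol: a move of 0.2 kcal/mol.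

Over 1,039 counted pairs, made of 586 reactions of this class, a gap moves by 0.3 kcal/mol in the median where a barrier moves by 1.3 kcal/mol (sizes alone), and by 0.5 kcal/mol or less in eight pairs of ten; where the gap is called at M06-2X/def2-TZVP, in 696 pairs, the order holds at ωB97M-V/def2-TZVP in 641, turns in none and is too close to call in 55; this pair is one of those counted.

When a further pair of the class is taken up, the gap at M06-2X/def2-TZVP stands for the gap at ωB97M-V/def2-TZVP, give or take 0.5 kcal/mol in eight cases of ten; the barriers themselves move at least twice as far: 1.3 kcal/mol in the median against 0.3 kcal/mol; what is counted is how the change of level carries through a pair, not the error of either level.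

For this pair the gap's move is 0.2 kcal/mol: within the 0.5 kcal/mol of eight in ten; and the order stands: the lower barrier is the formyl member's at M06-2X/def2-TZVP and at ωB97M-V/def2-TZVP.

How often such an estimate holds was counted on some computed cases of the class; for further cases it may hold less often.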